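Start with what you can read off the drawing, `Brc1ccc([CH2:1][OH:4])cc1.CC/[CH:7]=[N:6]/C>>Brc1ccc([CH:1]=[O:4])cc1.CC[CH2:7][NH:6]C`, and ask which groups sit on the reacting atoms. As drawn, from left to right, this step is an uncatalysed transfer of two hydrogens from an alcohol to an imine. What does the alcohol `[OH:4][CH2:1]c1ccc(Br)cc1` carry at its reacting carbon? C1 bears a benzene ring, O4 and two hydrogens, one of which is H1, and O4 bears H4. You will find a bromine on that ring, para to C1. Now look at the imine `CC/[CH:7]=[N:6]/C`: C7 bears an ethyl group and one hydrogen, and N6 bears a methyl group. Which bonds change? H1 passes from C1 to C7, so H1-C1 breaks and H1-C7 forms. H4 passes from O4 to N6, so O4-H4 breaks and H4-N6 forms. C1-O4 rises to a double bond, and C7-N6 drops to a single bond. You end with the aldehyde `O=Cc1ccc(Br)cc1` and the secondary amine `CC[CH2:7][NH:6]C`, whose N6 now bears a hydrogen and whose C7 bears a second one. Counted from the separated molecules: electronic energies, gas phase, geometries from B3LYP-D3(BJ)/def2-SVP throughout. 16.1 kcal/mol at B3LYP-D3(BJ)/def2-SVP, 26.1 kcal/mol at ωB97M-V/def2-TZVP: this step's barrier moves by +10.0 kcal/mol between the two. In its class the 188 steps computed alike have a median move of +10.9 kcal/mol; the middle eight tenths reach from +10.1 kcal/mol to +11.8 kcal/mol: this step lies under the lower end of that span. The class's median added to the barrier at B3LYP-D3(BJ)/def2-SVP estimates the barrier at ωB97M-V/def2-TZVP for a next step computed alike, 0.9 kcal/mol being the allowance: the sum lay that near in eight of ten or more of the steps counted. Before anything is added, this step's two barriers stand 10.0 kcal/mol apart; once the median is added the distance is 0.9 kcal/mol (the sum: 27.0 kcal/mol): within the allowance; the allowance is the greater distance from the median to an end of the span, so a step past the end nearer the median may still lie within it. This step is not among the 188 steps counted.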